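Two molecules with a carbon-nitrogen double bond stand on the reactant side of `C[C:4](C)=[NH:2].[H]/[N:8]=[C:5](/C)N>>C[C:4]1(C)[NH:2][C:5](C)(N)[NH:8]1`. Partner A is `[H]/[N:8]=[C:5](/C)N`, which bears C5 and N8, and partner B is `C[C:4](C)=[NH:2]`, which bears N2 and C4. Partner A is an amidine with one methyl group and one amino group on its imine carbon; partner B is an imine with two methyl groups on its carbon. Two bonds form, C5-N2 and N8-C4, and the product as drawn is a ring of two carbons and two nitrogens. In the calculation, the reactant end of the path is one complex in which the two partners lie side by side.

The Wiberg bond orders (IAO basis, at B3LYP-D3(BJ)/def2-SVP) of the bonds that change, each at the reactant end of the path, at the transition state and at the product end: C5-N2 0.00, 0.19, 0.95; N8-C4 0.00, 0.60, 0.97; C5-N8 1.79, 1.28, 0.96; C4-N2 1.91, 1.25, 0.97.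

N8-C4 joins the imine nitrogen of partner A to the dimethyl-bearing carbon of partner B, and C5-N2 joins the amidine carbon to the imine nitrogen of partner B. Of these two, at the transition state N8-C4, which forms, has gone through 62% of its change in bond order, the most among the bonds that form or break, and C5-N2, which forms, through 20%, the least.

Atom by atom, the IAO charge, at B3LYP-D3(BJ)/def2-SVP, in e at the reactant end of the path, the transition state, the product end: C5 0.28, 0.39, 0.34; N8 -0.52, -0.47, -0.45; C4 0.21, 0.28, 0.25; N2 -0.46, -0.75, -0.47.

N2 is the nitrogen of partner B, doubly bonded to C4 in the drawing and carrying one hydrogen. The calculation finds that of the three places it is at the transition state that N2 is most negative: by 0.29 e against the reactant end of the path, by 0.28 e against the product end. C5 is the carbon of partner A that carries the methyl group and the amino group beside its double bond to N8, and the largest shift toward positive charge among the labelled atoms on the way to the transition state is C5's: 0.11 e. For the amidine taken as one fragment against the imine, partner A as a whole bears a net charge of +0.33 e at the transition state: it has given up that much negative charge to the other partner.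

The Wiberg orders of an atom's own changing bonds, summed at the reactant end of the path, then at the transition state, then at the product end: N2 (C5-N2 and C4-N2): 1.91, 1.44, 1.92, with its lowest value at the transition state; C5 (C5-N2 and C5-N8): 1.79, 1.47, 1.91, with its lowest value at the transition state.

Where a labelled atom with two or more changing bonds is more negative at the transition state than at either end of the path, the sum of these bonds' orders is lowest at the transition state, by 0.10 or more against both ends, in 95 of every 100 such atoms in the steps computed for this set as this one was, neither lowest nor highest by that much in 5, and highest in 0; N2 belongs to the 95 with the lowest sum at the transition state.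

For the closure of the ring through N8-C4 and C5-N2, the computed saddle point, whose reacting atoms form a ring of four atoms, corresponds to a 46.1 kcal/mol barrier in electronic energy above the separated molecules at ωB97M-V/def2-TZVP//B3LYP-D3(BJ)/def2-SVP in the gas phase.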